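`Fc1ccc(-[c:7]2[n:5][n:3][n:8](-c3ccccc3)[n:2]2)cc1`

C7-N5 and N8-N3 are the bonds to ask about in `Fc1ccc(-[c:7]2[n:5][n:3][n:8](-c3ccccc3)[n:2]2)cc1>>Fc1ccc([C:7]#[N+:2][N-:8]c2ccccc2)cc1.[N:5]#[N:3]`. As drawn, from left to right, this step is a loss of dinitrogen from a 2-substituted tetrazole to a nitrile imine.

What does the left side hold? It holds one molecule, a five-membered ring of one carbon and four nitrogens, read round as C7, N5, N3, N8, N2. C7 carries a para-fluorophenyl group and N8 carries an unsubstituted phenyl group. N5, N3 and N2 carry no substituent.

What do the broken bonds cut loose? C7-N5 breaks and N8-N3 breaks in the same step. N5 and N3 are neighbours in the ring, and these two cuts free that pair as a separate molecule, dinitrogen, drawn with a triple bond between N3 and N5.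

What is left of the ring? An open chain of C7, N2 and N8, with N2 in the middle. C7-N2 is drawn as a triple bond in this product.

Is any bond made between atoms that stood apart? No: N3 and N5 are ring neighbours in the reactant, as are C7 and N2.

Where do the formal charges stand on the right side? N2 bears a positive charge and N8 a negative charge, and the open chain is neutral overall. The negative end, N8, bears the phenyl group directly, and the positive centre, N2, bears no substituent.

The zero of every barrier is the reactant at its lowest located minimum; a solvent model enters by single points alone, on the geometries optimised in the gas phase; every barrier here is an electronic energy at B3LYP-D3(BJ)/def2-SVP. This step's barrier is 39.2 kcal/mol in the gas phase and 40.4 kcal/mol in a conductor-like polarizable continuum model of acetonitrile: a change of +1.2 kcal/mol. Looking at all 274 counted steps of this class, the barrier shifts by a median of +3.0 kcal/mol, in eight of ten steps by +1.0 kcal/mol to +3.6 kcal/mol; this step, itself counted, lies within that span. For a further step that belongs to this class, add 3.0 kcal/mol to its barrier in the gas phase to estimate the one in the conductor-like model of acetonitrile, the margin being 2.0 kcal/mol, the farthest that the span runs from its median; the margin is as wide as the shift scatters in the class and says nothing of a model's accuracy; with 2.0 kcal/mol of margin on 3.0 kcal/mol, eight cases of ten share the sign of the shift, while its size runs from +1.0 kcal/mol to +3.6 kcal/mol. On the present step 39.2 kcal/mol plus 3.0 kcal/mol comes out at 42.2 kcal/mol, while the conductor-like model of acetonitrile gives 40.4 kcal/mol, so that 1.8 kcal/mol lies between the two, inside the margin; with nothing added the gap would be 1.2 kcal/mol: on this step the rule does worse than leaving the barrier as it is.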